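At the reactant end of the path stand the two partners, and I want the whole drawing in view: `C/[N+:2]([CH2-:8])=[CH:6]/C.C[C:9](CC#N)=[CH2:4]>>C[N:2]1[CH2:8][C@:9](C)(CC#N)[CH2:4][C@H:6]1C`. The step drawn here, read from left to right, is a 1,3-dipolar cycloaddition of an azomethine ylide to an alkene.

Take the left-hand partner. N2 carries a methyl group and a formal positive charge, and it has two carbon neighbours besides. C8 is a methylene end with a formal negative charge, joined to N2 by a single bond. C6 bears a methyl group and one hydrogen, and it is joined to N2 by a double bond. The right-hand partner is the alkene. C4 is its unsubstituted methylene end. C9 carries a methyl group and a methylene link to the cyano group.

Now read across the arrow. Two bonds must form, C6-C4 and C8-C9. C6-N2 drops to a single bond, and C4-C9 drops to a single bond as well. A five-membered ring closes, with N2, C8, C9, C4 and C6 as its members, and the formal charges on N2 and C8 are gone. The cyano group stays untouched, and C6 and C9 both end up as stereocentres in the product. The transition state on this path is the exo one, with the methyl group as the reference on the alkene.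

For a synthetic chemist the useful part is what this costs and what it pays. Here the level is B3LYP-D3(BJ)/def2-SVP in the gas phase, energies are told in electronic energy and a barrier is measured from the complex of the two partners, save where something else is named. Bond orders are Wiberg bond orders in the IAO basis. The atoms to watch are C6 and C4, and C8 and C9, the ends of the two new bonds. 1% of the way along the stretch of the path in which the bonds change, the electronic energy at B3LYP-D3(BJ)/def2-SVP in the gas phase lies 1.9 kcal/mol above the complex of the two partners; C6-C4 measures 2.83 Å (bond order 0.07), C8-C9 measures 2.94 Å (0.06).

Where does the transition state lie? The transition state comes at 37% of the stretch of the path in which the bonds change. And how far have the two forming bonds come there? The two forming bonds have made 25% of their change in bond order at the transition state, on average: by that measure (under 40% early, over 60% late) it is early; where it lies on the way, in per cent of the stretch, is another measure. How high is that pass? The calculation puts it at a barrier of 4.9 kcal/mol at B3LYP-D3(BJ)/def2-SVP in the gas phase, in electronic energy, above the complex of the two partners. Beside it stands a barrier of 6.6 kcal/mol at ωB97M-V/def2-TZVP//B3LYP-D3(BJ)/def2-SVP in the gas phase, in electronic energy, above the complex of the two partners.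

On the other side of the pass, look again at C6-C4 and C8-C9. 76% of the way along the stretch of the path in which the bonds change, the electronic energy at B3LYP-D3(BJ)/def2-SVP in the gas phase lies 16.3 kcal/mol below the complex of the two partners; C6-C4 measures 1.94 Å (bond order 0.79), C8-C9 measures 2.02 Å (0.73). The path goes on beyond the point at 76% of that stretch: the energy there is still 38.4 kcal/mol above the minimum at the product end of the path. Over the whole step, the calculation gives a reaction energy of -54.7 kcal/mol at B3LYP-D3(BJ)/def2-SVP in the gas phase, in electronic energy, between the minima at the two ends of the path.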